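`[BH3-:4][NH3+:8].Fc1c(F)c(F)c([C:5](C2CC2)=[O:1])c(F)c1F>>[BH2:4][NH2:8].Fc1c(F)c(F)c([C@H:5](C2CC2)[OH:1])c(F)c1F`

`[BH3-:4][NH3+:8].C1COC([C:5](C2CC2)=[O:1])O1>>[BH2:4][NH2:8].C1COC([C@@H:5](C2CC2)[OH:1])O1`

One class holds both reactions shown: taken from left to right as drawn, either one is a transfer of two hydrogens from an amine borane to a carbonyl group.

One group is swapped between the two structures, the group on C5: the pentafluorophenyl member carries a pentafluorophenyl ring there, and the 1,3-dioxolan-2-yl member carries a 1,3-dioxolan-2-yl ring. The pentafluorophenyl ring is a six-membered carbon ring with fluorine on five of its atoms. The 1,3-dioxolan-2-yl ring has five members, two of them oxygens, and is joined through the carbon between those oxygens.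

On the left-hand side of each reaction stand two molecules: the amine borane, with a minus charge on B4 and a plus charge on N8, and a ketone, with C5 double-bonded to O1. On the right-hand side stand an alcohol and a neutral molecule of B4 and N8, each of these two atoms carrying two hydrogens.

For both members, the right-hand side has two bonds that the left-hand side lacks, H8-O1 and H4-C5. Two bonds are gone, H8-N8 and B4-H4. C5-O1 drops to a single bond.

On both sides of each reaction, the changed group sits directly on C5, an atom whose bonds change. The attachment carbon of each ring is next to C5, and the ring oxygens and the fluorines stand further off.

For both members the reaction energy is taken between the separate, relaxed molecules of the two sides, right-hand side less left-hand side; two reaction energies within 1.0 kcal/mol of each other are too close to call; otherwise the more negative one is named as the lower; the level B3LYP-D3(BJ)/def2-SVP and electronic energy are common to the four reaction energies; the four numbers rest on the structures optimised in the gas phase.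

The reaction energies in the gas phase are -18.5 kcal/mol (the pentafluorophenyl member) and -21.4 kcal/mol (the 1,3-dioxolan-2-yl member), so that the 1,3-dioxolan-2-yl member lies 2.9 kcal/mol lower.

Taken in a conductor-like polarizable continuum model of acetonitrile, the reaction energy is -7.7 kcal/mol in the pentafluorophenyl member's case and -9.2 kcal/mol in the 1,3-dioxolan-2-yl member's, so that the 1,3-dioxolan-2-yl member lies 1.5 kcal/mol lower.

Run the 1,3-dioxolan-2-yl member's reaction forwards and the pentafluorophenyl member's backwards, on paper: the energy of that exchange is the 1,3-dioxolan-2-yl member's reaction energy less the pentafluorophenyl member's.

As the medium changes, the pentafluorophenyl member's reaction energy shifts by +10.8 kcal/mol, the 1,3-dioxolan-2-yl member's by +12.2 kcal/mol; that takes the difference from -2.9 kcal/mol to -1.5 kcal/mol: a change of 1.4 kcal/mol.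

The count for this class covers 271 pairs built from 249 reactions: the median shift of a reaction energy is 10.4 kcal/mol in size, the median change of a difference 0.6 kcal/mol; eight in ten differences change by 1.3 kcal/mol or less; ranking is possible in the gas phase for 198 pairs: in the conductor-like model of acetonitrile the ranking comes out the same in 183, opposite in 1, too close to call in 14; this pair is part of that count.

For one more pair from the class, the difference in the gas phase serves as the estimate in the conductor-like model of acetonitrile, to within 1.3 kcal/mol eight times out of ten; the lower member stays the lower in 183 of 198 pairs that can be ranked; one reaction energy alone shifts by 10.4 kcal/mol in the median, at least double the 0.6 kcal/mol of a difference; the 1.3 kcal/mol reflects how the differences scatter, not how accurate the continuum model is.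

Held against that rule, this pair's difference changes by 1.4 kcal/mol, outside the rule's 1.3 kcal/mol; and the 1,3-dioxolan-2-yl member keeps the lower reaction energy from the gas phase to the conductor-like model of acetonitrile.

How often such an estimate holds was counted on some computed cases of the class; for further cases it may hold less often.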